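`CC[CH2:1][C:7]#[N:2]`

Two bonds are at stake: C1-N2 forms and C1-C7 breaks. Before trusting any number, it is worth reading what the drawn structures say. In `CC[CH2:1][C:7]#[N:2]` the methylene carbon C1 carries the cyano group through its carbon, C7, and N2 sits at the outer end of the triple bond. In `CC[CH2:1][N+:2]#[C-:7]` the same two-atom unit is attached the other way round: C1 is bonded to N2, which now bears a formal positive charge, and C7 is the terminal atom with a formal negative charge. The propyl chain is untouched, and the triple bond between C7 and N2 is drawn as a triple bond on both sides.

What has to be known next? How high is the saddle point through which the propyl group passes from one end of the unit to the other, and how much energy separates the two minima? And a further question that a sceptic cannot skip: how far does the answer depend on the level at which it is asked?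

A convention comes before any energy: what follows is electronic energy at B3LYP-D3(BJ)/def2-SVP in the gas phase wherever nothing else is named, with each barrier counted from the minimum at the reactant end of the path. All geometries, the saddle point and both minima, were optimised at that level, and the other levels are single points on them.

At the geometries' own level the calculation finds a 63.6 kcal/mol barrier in electronic energy above the minimum at the reactant end of the path at B3LYP-D3(BJ)/def2-SVP in the gas phase. The two minima are separated by a 20.1 kcal/mol reaction energy in electronic energy between the minima at the two ends of the path at B3LYP-D3(BJ)/def2-SVP in the gas phase.

What remains of these values once the dispersion correction is left out of the name? The single points yield a 63.9 kcal/mol barrier in electronic energy above the minimum at the reactant end of the path at B3LYP/def2-SVP//B3LYP-D3(BJ)/def2-SVP in the gas phase, beside a 20.3 kcal/mol reaction energy in electronic energy between the minima at the two ends of the path at B3LYP/def2-SVP//B3LYP-D3(BJ)/def2-SVP in the gas phase. As for the shift, going from B3LYP-D3(BJ)/def2-SVP to B3LYP/def2-SVP//B3LYP-D3(BJ)/def2-SVP, in electronic energy in the gas phase, moves the barrier, counted from the minimum at the reactant end of the path, by 0.3 kcal/mol, which counts as about the same.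

And at the third level, which differs in both parts of its name? Here the single points return a 58.4 kcal/mol barrier in electronic energy above the minimum at the reactant end of the path at ωB97M-V/def2-TZVP//B3LYP-D3(BJ)/def2-SVP in the gas phase, with a 20.5 kcal/mol reaction energy in electronic energy between the minima at the two ends of the path at ωB97M-V/def2-TZVP//B3LYP-D3(BJ)/def2-SVP in the gas phase. Set against the starting value, going from B3LYP-D3(BJ)/def2-SVP to ωB97M-V/def2-TZVP//B3LYP-D3(BJ)/def2-SVP, in electronic energy in the gas phase, lowers the barrier, counted from the minimum at the reactant end of the path, by 5.2 kcal/mol.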